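Drawn flat, the first reactant `C/[CH:4]=[C:5](C)\[C:7](O)=[CH:8]/C` is a four-carbon diene running C4, C5, C7, C8. C4 carries a methyl group, C5 a methyl group, C7 a hydroxyl group, and C8 a methyl group. With labels the step reads `C/[CH:4]=[C:5](C)\[C:7](O)=[CH:8]/C>>C[CH:4]1[C:5](C)=[C:7](O)[CH:8]1C`. C8-C4 forms, so a ring of four atoms closes. C7-C8 drops to a single bond, C7-C5 rises to a double bond, and C5-C4 drops to a single bond. The second reactant, `C/[CH:4]=[C:5](C)\[C:7](O)=[CH:8]/N`, has an amino group on C8 where the methyl group stood, and everything else is drawn alike. The changed group sits directly on one of the two atoms that make the new bond.

What would a chemist make of this swap with only the drawings at hand? The forecaster reasoned that a methyl group on the bonding terminus would do next to nothing electronically and would serve as the baseline. It thought that the nitrogen lone pair would stabilise the amino reactant through conjugation with the diene, and that this help would be gone in the product. The forecaster argued that the terminus would become short of electrons at the twisted saddle point, and that a neighbouring lone pair should repay that deficit with interest. The forecaster concluded that the amino member should close with the lower barrier.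

To check this an energy convention is needed: unless something else is named, an energy here is an electronic energy at B3LYP-D3/TZVP in the gas phase, and a barrier is counted from the reactant as the data set optimised it on its own. The energies are the RGD1 data set's own, at B3LYP-D3/TZVP; the set assigned each saddle point to its reaction with a trained classifier and reports no path followed from any of them at a DFT level; bond orders and charges are ours, at B3LYP-D3(BJ)/def2-SVP on the data set's geometries.

On the two barriers: the blind forecast that the amino member would have the lower barrier does not hold: the barrier in electronic energy at B3LYP-D3/TZVP in the gas phase (above the reactant as the data set optimised it on its own) for the amino member, 51.3 kcal/mol, is higher than that for the methyl member, 48.8 kcal/mol. Put as one difference, the calculation gives that the barrier in electronic energy at B3LYP-D3/TZVP in the gas phase (above the reactant as the data set optimised it on its own) of the amino member lies 2.5 kcal/mol above that of the methyl member.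

Now the two saddle points side by side. The new bond touches the changed carbon directly, and for its length the calculation finds that C8-C4 at the transition state of the methyl member, 2.25 Å, and that bond at the transition state of the amino member, 2.25 Å, are about the same. On where the saddle point sits between the two sides: the transition state is central in both members.

The charges on the two bonding carbons come next, and for charges a definition comes in here: bond orders are Wiberg bond orders in the IAO basis and charges are IAO charges, at B3LYP-D3(BJ)/def2-SVP on the data set's geometries. At the carbon bearing the changed group, the calculation finds that the charge on C8 at the transition state of the amino member, -0.07 e, is more positive than that at the transition state of the methyl member, -0.18 e. At the other terminus of the new bond, the charge on C4 at the transition state of the methyl member, -0.07 e, is more positive than that at the transition state of the amino member, -0.11 e.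

For the product side of the step, the calculation gives that the reaction energy in electronic energy at B3LYP-D3/TZVP in the gas phase (between the molecules of the two sides, each as the data set optimised it on its own) for the methyl member, 7.6 kcal/mol, is higher than that for the amino member, 6.2 kcal/mol.

On the size of the gap between the two barriers: the blind forecast of 4.0 kcal/mol for the gap by which the amino member would lie below the other, both barriers taken in electronic energy at B3LYP-D3/TZVP in the gas phase (above the reactant as the data set optimised it on its own), came out 6.5 kcal/mol too large.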